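I start with the drawing: `CC[C@H](C)/C=C(C)/C=C/C(=O)O[C@H]1C=CC2=CC(=O)[C@](O)([C:7](C=O)=[CH2:5])C[C@]2(C)[C@H]1C.C[C:8](C)C>>CC[C@H](C)/C=C(C)/C=C/C(=O)O[C@H]1C=CC2=CC(=O)[C@](O)([C:7](C=O)[CH2:5][C:8](C)(C)C)C[C@]2(C)[C@H]1C`.

I read the reacting atoms one at a time. C5 is a bare methylene carbon, double-bonded to C7. C7 carries an aldehyde group. C7 is also joined to a ring carbon, and that ring carbon bears a hydroxyl group. C8 is the radical carbon of the tert-butyl radical, and it carries three methyl groups.

The step is an addition of a carbon radical to the unsubstituted end of an alkene that bears a carbonyl group.

Now I list the changes. One bond forms, and that bond is C5-C8. No bond breaks as drawn. C5-C7 turns into a single bond. In the product, C7 is the radical carbon, and it keeps its aldehyde group and its ring carbon.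

That leaves me four questions. How long is C5-C8 in the transition structure? What does C5-C7 look like there? How high is the barrier? Where does the step finish in energy?

I begin on the left of the drawing. That side shows a C5-C7 distance of 1.33 Å at the reactant end of the path.

Now the saddle point. I read C5-C8 at 2.38 Å in the transition structure and C5-C7 at 1.35 Å at the saddle.

On the right of the drawing, I find a C5-C8 length of 1.56 Å at the end of the path and C5-C7 at 1.49 Å in the path's last minimum.

That settles the geometry, so I move to energy. One convention applies from here on: the measure is gas-phase electronic energy, from the complex of both partners.

The source of geometries and energies is a neural network potential, OrbMol v2.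

How high is the climb? The calculation finds a barrier of 4.8 kcal/mol. The start is one located arrangement of the partners, in one conformer, which need not be the lowest.

And where does the step finish? I write down a -25.5 kcal/mol reaction energy from the first minimum to the last. The potential stands in for ωB97M-V with def2-TZVPD.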